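The question is which bonds change in the step `C[C:8](=[O:9])[O:4][CH2:5][CH2:7]c1cccc(Cl)c1>>C[C:8]([OH:9])=[O:4].Clc1cccc([CH:7]=[CH2:5])c1`, and what stands at each reacting atom. C7 is a benzylic carbon: it carries a phenyl ring with a chlorine meta to the point of attachment, two hydrogens, one of them the named H7, and a bond to C5. C5 is a methylene carbon, joined to C7 on one side and to the ester oxygen O4 on the other. O4 links C5 to the acyl carbon C8, which bears a methyl group and the carbonyl oxygen O9. The reactant `C[C:8](=[O:9])[O:4][CH2:5][CH2:7]c1cccc(Cl)c1` is an acetate ester with a two-carbon chain between O4 and the aryl ring.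

The step drawn here, read from left to right, is an ester pyrolysis (syn elimination of an acid from a carboxylic or carbonic ester).

Two bonds break: H7-C7 and C5-O4. One bond forms: H7-O9, which joins the hydrogen from C7 to the carbonyl oxygen of the same ester group. Three bonds change order: C7-C5 rises to a double bond, O4-C8 rises to a double bond, and C8-O9 drops to a single bond. The methyl group and the chlorine take part in none of these changes. At the saddle point the reacting atoms form a ring of six atoms: H7, C7, C5, O4, C8 and O9. One molecule gives two. In the acid `C[C:8](=[O:4])[OH:9]`, O4 is now the carbonyl oxygen and O9 bears the former H7. In the alkene `[CH2:5]=[CH:7]c1cccc(Cl)c1`, the new double bond joins C7, which bears the aryl ring and one hydrogen, to C5, which bears two hydrogens.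

Barriers from the reactant at its lowest located minimum, in electronic energy, in the gas phase, on geometries optimised at B3LYP-D3(BJ)/def2-SVP. At B3LYP-D3(BJ)/def2-SVP this step's barrier is 45.8 kcal/mol, at B3LYP-D3(BJ)/def2-TZVP 44.9 kcal/mol: a move by -0.9 kcal/mol. Over 95 steps of the class, computed alike, that change has a median of -1.0 kcal/mol; its middle eight tenths run from -1.9 kcal/mol to 0.0 kcal/mol: this step lies inside that span. What to allow for on a next step of this class computed alike: 1.0 kcal/mol around the barrier at B3LYP-D3(BJ)/def2-SVP with the class's median added, as in eight of ten or more of these steps. For this step the sum is 44.8 kcal/mol and the barrier at B3LYP-D3(BJ)/def2-TZVP 44.9 kcal/mol: 0.1 kcal/mol apart, within the allowance; with nothing added the two barriers lie 0.9 kcal/mol apart; this step is itself among the 95 steps counted.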